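`c1ccc([C:9]#[N+:1][CH2-:8])cc1.C[C:3](C(F)F)=[O:2]>>C[C@:3]1(C(F)F)[C:9](c2ccccc2)=[N:1][CH2:8][O:2]1`

`[CH:9]#[N+:1][CH2-:8].C[C:3](C(F)F)=[O:2]>>C[C@@:3]1(C(F)F)[CH:9]=[N:1][CH2:8][O:2]1`

Taken from left to right as drawn, the one reaction is a 1,3-dipolar cycloaddition of a nitrile ylide to a carbonyl group and so is the other.

Both reactions have one partner in common, a ketone on the left-hand side: its carbonyl carbon C3 is double-bonded to O2 and carries a methyl group and a difluoromethyl group. The other partner, in the phenyl member and in the hydrogen member alike, is a nitrile ylide, a chain of three atoms in which C9 is triple-bonded to N1 and N1 is singly bonded to C8, the methylene end. N1 carries the formal positive charge and C8 the formal negative one. The right-hand side of each reaction is a single molecule with a five-membered ring. Around that ring the atoms run C3, C9, N1, C8, O2 and back to C3. Two bonds form, the same two in both members: the new bond C9-C3 links the carbonyl carbon to the nitrile carbon of the ylide, and the new bond C8-O2 links the methylene end to the carbonyl oxygen. C3-O2 drops to a single bond. The triple bond of the ylide is a double bond on the right-hand side, and the formal charges are gone. The one group that is changed sits on C9: a phenyl group in the phenyl member, a hydrogen atom in the hydrogen member. C9 is itself an atom whose bonds change. On the left-hand side the group sits on the triple-bonded end of the ylide; on the right-hand side it sits on the ring carbon that is bonded to C3 and double-bonded to N1.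

What is compared throughout is the electronic reaction energy at B3LYP-D3(BJ)/def2-SVP; reactants and products keep their gas-phase structures, and the solvent model is applied to these in a single-point calculation; a reaction energy is, for both members, the difference between the separate, relaxed molecules of the two sides, left-hand side subtracted from right-hand side; lower means more negative or less positive, and a lower member is named only where the two differ by more than 1.0 kcal/mol.

Taken in the gas phase, the reaction energy is -58.6 kcal/mol in the phenyl member's case and -57.2 kcal/mol in the hydrogen member's; the difference comes to 1.4 kcal/mol, and the lower value belongs to the phenyl member.

In a conductor-like polarizable continuum model of acetonitrile, -56.3 kcal/mol is computed as the reaction energy of the phenyl member, -55.5 kcal/mol as that of the hydrogen member, 0.8 kcal/mol from each other: no lower member is named.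

The hydrogen member's reaction energy less the phenyl member's equals the energy of an exchange on paper, in which the hydrogen member's reaction runs forwards and the phenyl member's backwards.

The phenyl member's reaction energy shifts by +2.3 kcal/mol between the gas phase and the conductor-like model of acetonitrile; the hydrogen member's shifts by +1.7 kcal/mol; the difference reads +1.4 kcal/mol in the gas phase and +0.8 kcal/mol in the conductor-like model of acetonitrile and so changes by 0.6 kcal/mol.

For this class the count runs over 35 pairs, which draw on 33 reactions: this change of medium shifts a reaction energy by 2.2 kcal/mol and the difference within a pair by 0.3 kcal/mol, median sizes; in eight pairs out of ten the difference changes by at most 0.6 kcal/mol; for the 25 pairs that can be ranked in the gas phase, the ranking in the conductor-like model of acetonitrile is the same in 23, reversed in none and too close to call in 2; this pair is part of that count.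

If a further pair from the class is to be judged, the difference in the conductor-like model of acetonitrile can be put equal to the one in the gas phase, a rule that is off by 0.6 kcal/mol or less eight times out of ten; the lower member stays the lower in 23 of 25 pairs that can be ranked; one reaction energy alone shifts by 2.2 kcal/mol in the median, at least double the 0.3 kcal/mol of a difference; agreement between the two settings is counted; the accuracy of the continuum model is a separate matter.

In this pair the difference changes by 0.6 kcal/mol, within the rule's 0.6 kcal/mol; the ranking that can be given in the gas phase, with the phenyl member lower, is too close to call in the conductor-like model of acetonitrile.

How often such an estimate holds was counted on some computed cases of the class; for further cases it may hold less often.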